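`CC(C)(C)[CH2:9][CH2:7][O:6][C:2](C(F)(F)F)=[O:3]>>CC(C)(C)[CH:9]=[CH2:7].FC(F)(F)[C:2](=[O:6])[OH:3]`

`COC(=O)[CH2:9][CH2:7][O:6][C:2](C(F)(F)F)=[O:3]>>COC(=O)[CH:9]=[CH2:7].FC(F)(F)[C:2](=[O:6])[OH:3]`

The two reactions drawn here belong to one class: read from left to right, each is an ester pyrolysis (syn elimination of an acid from a carboxylic or carbonic ester).

One group separates the two structures: the 3,3-dimethylbutyl member carries a tert-butyl group on C9, and the 2-(methoxycarbonyl)ethyl member carries a methoxycarbonyl group on that same atom, so in both the changed group stands directly on an atom that loses a bond. Each molecule is a trifluoroacetate ester. A chain runs from the ester oxygen O6 through C7 to C9, and O6 is bonded to the carbonyl carbon C2, which also bears the carbonyl oxygen O3. The trifluoromethyl group on C2 is the same in both reactions and takes no part in the bond changes. In both reactions O3 takes the hydrogen H9 from C9: H9-O3 forms, H9-C9 breaks, and C7-O6 breaks. C9-C7 rises to a double bond. O6-C2 rises to a double bond, and C2-O3 drops to a single bond. At the transition state the reacting atoms H9, C9, C7, O6, C2 and O3 form a ring of six atoms. The 3,3-dimethylbutyl member gives the alkene `C=CC(C)(C)C`, the 2-(methoxycarbonyl)ethyl member gives the alkene `C=CC(=O)OC`, and each also gives trifluoroacetic acid.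

Every barrier below is an electronic energy at B3LYP-D3(BJ)/def2-SVP; each structure is the one optimised in the gas phase, and the solvent model is laid on it by a single point; both members' barriers are counted from the reactant at its lowest located minimum; which barrier is the lower is said only for gaps over 1.0 kcal/mol.

In the gas phase the barrier is 46.7 kcal/mol for the 3,3-dimethylbutyl member and 42.6 kcal/mol for the 2-(methoxycarbonyl)ethyl member; the gap is 4.1 kcal/mol, and the lower barrier is the 2-(methoxycarbonyl)ethyl member's.

In a conductor-like polarizable continuum model of toluene the calculation gives 45.6 kcal/mol for the 3,3-dimethylbutyl member and 42.5 kcal/mol for the 2-(methoxycarbonyl)ethyl member; the 2-(methoxycarbonyl)ethyl member's is the lower by 3.1 kcal/mol.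

Going from the gas phase to the conductor-like model of toluene, the barrier of the 3,3-dimethylbutyl member moves by -1.1 kcal/mol, that of the 2-(methoxycarbonyl)ethyl member by -0.1 kcal/mol; the 2-(methoxycarbonyl)ethyl member's barrier less the 3,3-dimethylbutyl member's makes a gap of -4.1 kcal/mol before the change and of -3.1 kcal/mol after, a move of 1.0 kcal/mol.

For the 157 pairs counted in this class, which 169 reactions make up, the sizes of the moves have these medians: 0.4 kcal/mol for a barrier, 0.4 kcal/mol for a gap; for eight of ten gaps the move is 0.8 kcal/mol or less; 105 of the pairs have a gap that is called in the gas phase: in the conductor-like model of toluene the order is kept in 100 of these, turned round in none and too close to call in 5; this pair is among those counted.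

Should a further pair of this class come up, what the gap is in the gas phase serves as the estimate in the conductor-like model of toluene, and 0.8 kcal/mol is what eight of ten keep within; the barriers themselves move no further in this class: 0.4 kcal/mol in the median against 0.4 kcal/mol; the 0.8 kcal/mol comes from the spread of the gaps' moves and holds nothing of the error of the continuum model.

For this pair the gap's move is 1.0 kcal/mol: beyond the 0.8 kcal/mol of eight in ten; and the order stands: the lower barrier is the 2-(methoxycarbonyl)ethyl member's in the gas phase and in the conductor-like model of toluene.

How often such an estimate holds was counted on some computed cases of the class; for further cases it may hold less often.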